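Start with the two molecules as drawn. In `[H]/[N:1]=[N:4]\C` the two nitrogens N1 and N4 share a double bond; N1 carries a hydrogen and N4 carries a methyl group. In `C[CH:9]([OH:3])[NH2:8]` the carbon C9 holds four different things: a methyl group, a hydrogen, the hydroxyl group made of O3 and H3, and the amino group N8. Both heteroatom groups sit on the same carbon, and that carbon is where the second molecule comes apart.

The products are `C[CH:9]=[O:3]` and `C[N:4]([NH2:1])[NH2:8]`, and reading across the arrow tells which bonds have to move. N8 leaves its carbon: N8-C9 breaks and N4-N8 forms. The hydroxyl hydrogen moves as well: H3-O3 breaks and N1-H3 forms. What remains on C9 is an oxygen with a free valence beside it, and C9-O3 rises to a double bond, giving the aldehyde. On the other side N4-N1 drops to a single bond, and N4 ends up bonded to a methyl group and two amino groups. At the saddle point the reacting atoms N1, N4, N8, C9, O3 and H3 form a ring of six atoms.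

Four bonds are made or broken in one step, three of them between nitrogen and its neighbours. How high is the climb to that saddle point? And how much does the answer depend on the level named beside it? A convention is needed before any energy: barriers are counted from the separated molecules; unless something else is named they are given in electronic energy, in the gas phase, at B3LYP-D3(BJ)/def2-SVP.

For the step at the geometry's own level, the calculation gives a barrier in electronic energy above the separated molecules at B3LYP-D3(BJ)/def2-SVP in the gas phase that comes to 29.6 kcal/mol. The products lie above the starting pair, with a 9.7 kcal/mol reaction energy in electronic energy between the separate, relaxed molecules of the two sides at B3LYP-D3(BJ)/def2-SVP in the gas phase.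

Now the other levels, each as a single point. Taking the sister level in the same basis set, the calculation gives a barrier in electronic energy above the separated molecules at B3LYP/def2-SVP//B3LYP-D3(BJ)/def2-SVP in the gas phase that comes to 34.4 kcal/mol. As for the shift, set against B3LYP-D3(BJ)/def2-SVP, B3LYP/def2-SVP//B3LYP-D3(BJ)/def2-SVP raises the barrier, counted from the separated molecules, by 4.8 kcal/mol, both in electronic energy in the gas phase. For the reaction itself this level yields a 9.7 kcal/mol reaction energy in electronic energy between the separate, relaxed molecules of the two sides at B3LYP/def2-SVP//B3LYP-D3(BJ)/def2-SVP in the gas phase.

Next comes a change of both method and basis set, where the calculation gives a barrier in electronic energy above the separated molecules at M06-2X/def2-TZVP//B3LYP-D3(BJ)/def2-SVP in the gas phase that comes to 40.5 kcal/mol. Here set against B3LYP-D3(BJ)/def2-SVP, M06-2X/def2-TZVP//B3LYP-D3(BJ)/def2-SVP raises the barrier, counted from the separated molecules, by 10.9 kcal/mol, both in electronic energy in the gas phase. The same level returns a 13.3 kcal/mol reaction energy in electronic energy between the separate, relaxed molecules of the two sides at M06-2X/def2-TZVP//B3LYP-D3(BJ)/def2-SVP in the gas phase.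

The remaining level stays in that basis set, and the calculation gives a barrier in electronic energy above the separated molecules at ωB97M-V/def2-TZVP//B3LYP-D3(BJ)/def2-SVP in the gas phase that comes to 40.6 kcal/mol. It also gives a 12.8 kcal/mol reaction energy in electronic energy between the separate, relaxed molecules of the two sides at ωB97M-V/def2-TZVP//B3LYP-D3(BJ)/def2-SVP in the gas phase. For the shift, set against B3LYP-D3(BJ)/def2-SVP, ωB97M-V/def2-TZVP//B3LYP-D3(BJ)/def2-SVP raises the barrier, counted from the separated molecules, by 10.9 kcal/mol, both in electronic energy in the gas phase.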